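Here is what has to be made, drawn with its atom labels: `CO[c:7]1o[cH:3][cH:8][cH:9]1.CCC[CH:5]=[O:4]>>CCC[C@H:5]1[C@H:3]2O[C@:7](OC)([CH:9]=[CH:8]2)[O:4]1`. Two bonds form, C3-C5 and C7-O4. The aldehyde carbon C5 joins C3 of the ring, and the aldehyde oxygen O4 joins C7, the ring carbon that carries the methoxy group. No atom leaves either molecule. C5-O4 drops to a single bond. C3-C8 and C9-C7 each drop to a single bond as well, and C8-C9 rises to a double bond. The ring oxygen stays between C3 and C7, so the product is a bridged bicycle with the propyl group on C5. The step drawn here, read from left to right, is a hetero-Diels-Alder reaction of a diene with a heterodienophile.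

The calculation has an exo saddle point, where the reacting atoms form a ring of six atoms. It was optimised at B3LYP-D3(BJ)/def2-SVP in gas phase, along with the minima on both sides, and every other level here is a single point on those geometries.

Anyone planning this reaction wants a few things from that. How high is the barrier? How far does that figure differ from level to level on these same structures? And on which side of zero does the reaction energy lie at each level?

What follows is electronic energy at B3LYP-D3(BJ)/def2-SVP in the gas phase, with each barrier counted from the separated molecules, wherever nothing else is named.

Start with the shifts. The nearest level by name keeps the functional and swaps the basis set. Going from B3LYP-D3(BJ)/def2-SVP to B3LYP-D3(BJ)/6-31G(d)//B3LYP-D3(BJ)/def2-SVP, in electronic energy in the gas phase, lowers the barrier, counted from the separated molecules, by 1.7 kcal/mol. Now functional and basis set both change. Going from B3LYP-D3(BJ)/def2-SVP to M06-2X/6-311+G(d,p)//B3LYP-D3(BJ)/def2-SVP, in electronic energy in the gas phase, raises the barrier, counted from the separated molecules, by 2.3 kcal/mol. A third functional comes next, with that same basis set. Going from B3LYP-D3(BJ)/def2-SVP to ωB97X-D/6-311+G(d,p)//B3LYP-D3(BJ)/def2-SVP, in electronic energy in the gas phase, raises the barrier, counted from the separated molecules, by 3.0 kcal/mol. That third functional with one further basis set remains. Going from B3LYP-D3(BJ)/def2-SVP to ωB97X-D/def2-TZVP//B3LYP-D3(BJ)/def2-SVP, in electronic energy in the gas phase, raises the barrier, counted from the separated molecules, by 4.9 kcal/mol.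

Now the barriers themselves, in that order, beginning at the geometry's own level. The step starts from a barrier of 14.7 kcal/mol in electronic energy above the separated molecules at B3LYP-D3(BJ)/def2-SVP in the gas phase. Swapping the basis set gives a barrier of 13.0 kcal/mol in electronic energy above the separated molecules at B3LYP-D3(BJ)/6-31G(d)//B3LYP-D3(BJ)/def2-SVP in the gas phase. The second functional gives a barrier of 17.0 kcal/mol in electronic energy above the separated molecules at M06-2X/6-311+G(d,p)//B3LYP-D3(BJ)/def2-SVP in the gas phase. The third functional gives a barrier of 17.7 kcal/mol in electronic energy above the separated molecules at ωB97X-D/6-311+G(d,p)//B3LYP-D3(BJ)/def2-SVP in the gas phase, and with its further basis set a barrier of 19.6 kcal/mol in electronic energy above the separated molecules at ωB97X-D/def2-TZVP//B3LYP-D3(BJ)/def2-SVP in the gas phase.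

That leaves the far end of the path, the bicycle set against the two starting molecules. At the geometry's own level the calculation has a reaction energy of -1.1 kcal/mol in electronic energy between the separate, relaxed molecules of the two sides at B3LYP-D3(BJ)/def2-SVP in the gas phase. The swapped basis set gives a reaction energy of -3.3 kcal/mol in electronic energy between the separate, relaxed molecules of the two sides at B3LYP-D3(BJ)/6-31G(d)//B3LYP-D3(BJ)/def2-SVP in the gas phase. The second functional gives a reaction energy of -5.0 kcal/mol in electronic energy between the separate, relaxed molecules of the two sides at M06-2X/6-311+G(d,p)//B3LYP-D3(BJ)/def2-SVP in the gas phase. The third functional gives a reaction energy of -2.7 kcal/mol in electronic energy between the separate, relaxed molecules of the two sides at ωB97X-D/6-311+G(d,p)//B3LYP-D3(BJ)/def2-SVP in the gas phase, and with its further basis set a reaction energy of -1.0 kcal/mol in electronic energy between the separate, relaxed molecules of the two sides at ωB97X-D/def2-TZVP//B3LYP-D3(BJ)/def2-SVP in the gas phase.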